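Look first at what sits round the reacting atoms in `C[C:5](=[C:3](O)O)[C@@H:4](C)[NH2:2]`: C3 carries two hydroxyl groups and is double-bonded to C5, C5 carries a methyl group, and the next carbon, C4, carries a methyl group, a hydrogen and the amino nitrogen N2. With its labels, the reaction as drawn is `C[C:5](=[C:3](O)O)[C@@H:4](C)[NH2:2]>>C/[C:5]([C:3](O)(O)[NH2:2])=[CH:4]/C`. A carbon-nitrogen bond forms, a carbon-nitrogen bond breaks, a carbon-carbon single bond becomes a double bond and a carbon-carbon double bond becomes a single bond: this step and the other members of its class, steps that start from one molecule, taken from two public data sets and computed anew, share this pattern of bonds. Membership goes by the changing bonds and by which of them share an atom, not by what else the molecule bears; the largest member has 9 non-hydrogen atoms.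

The three reacting carbons make a chain, C3, C5, C4, with C5 in the middle, and N2 starts on one end of that chain and finishes on the other. The C3-N2 bond forms and the C4-N2 bond breaks in the same step. C3-C5 drops to a single bond, and C4-C5 rises to a double bond. At the saddle point N2, C3, C5 and C4 form a ring of four atoms. Neither end of the reaction carries a formal charge. In the product, `C/[CH:4]=[C:5](/C)[C:3]([NH2:2])(O)O`, the new double bond joins C4 and C5, C4 now bears only a hydrogen and a methyl group besides C5, and C3 is a saturated carbon bearing N2 and two oxygens. The stereocentre drawn at C4 is gone.

The two barriers told here count from the minimum at the reactant end of the path; in this class one molecule passes through the saddle point; all at B3LYP-D3(BJ)/def2-SVP in the gas phase, the geometries and harmonic frequencies too. Zero-point energy is what a molecule's vibrations keep at absolute zero; a barrier takes in its change from starting point to saddle point. For this step the calculation gives 65.6 kcal/mol in electronic energy and 63.3 kcal/mol with zero-point energy: its correction is -2.3 kcal/mol. Among 165 steps of this class the correction runs from -2.9 kcal/mol to -1.1 kcal/mol in four cases of five, with -1.8 kcal/mol as its median; the step told here lies inside that range. A margin of 1.1 kcal/mol around the electronic barrier less 1.8 kcal/mol took in at least four in five of these steps: keep it for a further step. Here: 65.6 kcal/mol less 1.8 kcal/mol leaves 63.8 kcal/mol, against 63.3 kcal/mol computed: 0.5 kcal/mol apart, inside the margin.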